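How close can someone get to the barrier and the transition state of this step from the drawing alone?

Let us begin with what the forecaster could see, and what it could not. It had the structures in front of it, it knew which bonds change, and it knew the level and the medium of the calculation. It saw none of the calculation's numbers. Here is the drawing: `C[C:6](=[CH2:4])[O:1][CH2:3][C:2]#[C:7]c1ccncc1>>C[C:6]([CH2:4][C:7](c1ccncc1)=[C:2]=[CH2:3])=[O:1]`. As drawn, from left to right, this step is a propargyl Claisen-type [3,3]-sigmatropic rearrangement to an allene.

Read the left side atom by atom. A methylene end, C4, is double-bonded to C6, and C6 carries a methyl group and O1. O1 is bonded to C3, a methylene carbon, and C3 is bonded to C2. C2 is triple-bonded to C7, and C7 carries a pyridine ring. So the six atoms C4, C6, O1, C3, C2 and C7 lie in one chain. On the right side, C4-C7 forms between the two ends of that chain, and O1-C3 breaks in its middle. C6-O1 rises to a double bond, and C4-C6 drops to a single bond. C2-C7 drops from a triple to a double bond, C3-C2 gains double-bond character, and C3 ends as the methylene end of the allene.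

From these structures the forecaster reasoned that the six atoms would act as one cyclic array. It expected no intermediate on the way. The forecaster pictured a transition state in which the changing bonds would stand midway between made and broken. The forecaster thought the methyl group on C6 would stabilise the developing carbonyl and speed the step slightly. It reasoned that the pyridine ring on C7 would conjugate with the reacting array and would lower the barrier modestly relative to a parent without the ring. The nitrogen of that ring was thought to be too remote to change this picture. The forecaster argued that the step should be strongly downhill but not extremely so. It expected the transition state to stay near the midpoint of the path for that reason. The forecaster guessed one value for the barrier and one distance each for the forming C4-C7 and the breaking O1-C3, and it expected a central position.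

Now to the calculation, beginning with the geometry. The optimised saddle point has a single imaginary frequency of 528i cm-1. Of the stretching of the two forming and breaking bonds in the imaginary mode, C4-C7 makes up 41%; of the stretching of the two forming and breaking bonds in the imaginary mode, O1-C3 makes up 59%. For the forming bond the calculation has C4-C7 measuring 1.52 Å at the product end of the path and C4-C7 measuring 2.15 Å at the transition state. The forecast of 2.25 Å for C4-C7 turned out 0.10 Å too long, which counts as a hit. The breaking bond runs from O1-C3 measuring 1.42 Å at the reactant end of the path to O1-C3 measuring 1.76 Å at the transition state. The forecast of 1.98 Å for O1-C3 turned out 0.22 Å too long.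

Then come the energies. What follows is free energy (harmonic, 1 atm) at ωB97M-V/def2-TZVP on geometries from B3LYP-D3(BJ)/def2-SVP in the gas phase, with each barrier counted from the minimum at the reactant end of the path, wherever nothing else is named. The whole step comes with a reaction energy of -25.9 kcal/mol in free energy (harmonic, 1 atm) between the minima at the two ends of the path at ωB97M-V/def2-TZVP//B3LYP-D3(BJ)/def2-SVP in the gas phase. For the climb to the saddle point, with the saddle point and the minima on both sides kept as optimised at B3LYP-D3(BJ)/def2-SVP, the barrier in free energy (harmonic, 1 atm) above the minimum at the reactant end of the path in the gas phase comes to 24.7 kcal/mol at B3LYP-D3(BJ)/def2-SVP, 28.9 kcal/mol at M06-2X/6-31G(d), 28.4 kcal/mol at ωB97X-D/6-311+G(d,p), 30.0 kcal/mol at ωB97X-D/def2-SVP and 28.9 kcal/mol at ωB97M-V/def2-TZVP. The blind forecast of 28.0 kcal/mol for the barrier in free energy (harmonic, 1 atm) above the minimum at the reactant end of the path at ωB97M-V/def2-TZVP//B3LYP-D3(BJ)/def2-SVP in the gas phase turned out 0.9 kcal/mol too low, which counts as a hit.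

The remaining question is the look of the transition state, and it needs a definition: by bond order is meant the Wiberg bond order in the IAO basis, by charge the IAO charge, at B3LYP-D3(BJ)/def2-SVP. The saddle point carries a bond order of 0.37 for C4-C7 at the transition state and a bond order of 0.55 for O1-C3. The bonds to C6 carry a bond order of 1.32 for C6-O1 and a bond order of 1.46 for C4-C6. The bonds to C2 carry a bond order of 1.36 for C3-C2 and a bond order of 2.29 for C2-C7. At one end of the breaking bond the calculation has O1 with a charge of -0.34 e at the reactant end of the path and O1 with a charge of -0.40 e at the transition state. At its other end stand C3 with a charge of -0.05 e at the reactant end of the path and C3 with a charge of -0.11 e at the transition state. Along the path the bonds change in one stage. C4-C7 stands at 38% of its change in bond order at the transition state, and O1-C3 stands at 42% of its change in bond order. O1-C3 and C4-C7 are about equally far along at the transition state. On average the two forming and breaking bonds stand at 40% of their change in bond order at the transition state. The blind forecast that the transition state would be central does not hold: the saddle point is early.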